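What happens to this boryl ketone when its boron shifts, and what margin should I keep on the barrier of a step like it?

Good question, and we start at the drawing, with the groups at the reacting atoms: `CC(C)C[C:7](=[O:8])[CH2:4][B:9]1OCCCO1>>CC(C)C[C:7]([O:8][B:9]1OCCCO1)=[CH2:4]`. The ketone carbon C7 carries an isobutyl group on one side and the methylene carbon C4 on the other, and O8 is double-bonded to C7 with no further partner. C4 bears two hydrogens and the boron atom B9. B9 belongs to a six-membered ring of boron, two oxygens and three carbons, and it has C4 and two ring oxygens as its neighbours.

As drawn, from left to right, this step is a 1,3-shift of boron from carbon to oxygen in an alpha-boryl ketone.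

At boron, B9-O8 forms and B9-C4 breaks. In the same step, C4-C7 rises to a double bond and C7-O8 drops to a single bond. In the product, C4 is a terminal methylene end, O8 bridges C7 and B9, and B9 bears three oxygens.

In this class one molecule passes through the saddle point; its barriers here are measured from the reactant at its lowest located minimum, at B3LYP-D3(BJ)/def2-SVP, gas phase, on that level's own geometries and harmonic frequencies. Vibrations keep half a quantum each even at absolute zero: the zero-point energy; its change on the way to the saddle point goes into the barrier. In electronic energy the barrier is 27.5 kcal/mol, with zero-point energy 26.1 kcal/mol: this step's correction comes to -1.4 kcal/mol. Among 88 steps of this class the correction runs from -2.0 kcal/mol to -0.1 kcal/mol in four cases of five, with -1.4 kcal/mol as its median; the step told here lies inside that range. To estimate a further step of this class, take 1.4 kcal/mol off its electronic barrier and expect to be within 1.3 kcal/mol, as for at least four in five counted steps. Checked on this step itself: 26.1 kcal/mol from the rule, 26.1 kcal/mol from the calculation, a distance of 0.0 kcal/mol, inside the margin.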